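`Cc1ccc([S@H+:9][SiH2-:6])cc1>>Cc1ccc([S:9][SiH3:6])cc1`

`FC(F)(F)c1ccc([S@H+:9][SiH2-:6])cc1>>FC(F)(F)c1ccc([S:9][SiH3:6])cc1`

Each of the two reactions drawn here, read from left to right, is a shift of a hydrogen from sulfur to silicon in the Lewis adduct of a silylene with a single thiol molecule, the second half of the insertion into the S-H bond, computed in the gas phase.

The two reactions differ at a single site: the methyl member carries a methyl group on its benzene ring, and the trifluoromethyl member carries a trifluoromethyl group on the corresponding ring carbon. This ring carbon stands para to the ring carbon bonded to S9. The changed group therefore sits further off, on no reacting atom and next to none, five bonds from S9 along the shortest path through the ring. In each reactant, S9 bears a formal positive charge and is bonded to the ring, to Si6 and to H9, and its configuration is drawn explicitly. Si6 bears a formal negative charge and holds two hydrogens in addition to its bond to S9. In both members, one bond breaks and one forms in the same step: the S9-H9 bond breaks and the Si6-H9 bond forms, which carries H9 from sulfur to silicon. Si6-S9 is drawn as a single bond on both sides of the arrow. Each product carries no formal charges: S9 is bonded to the ring and to Si6, and Si6 holds three hydrogens, the former H9 among them. Each product is an aryl silyl sulfide that keeps its para group.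

No lower barrier is named where the two lie within 1.0 kcal/mol; the two barriers have the same kind of zero: the reactant at its lowest located minimum; no structure is optimised anew for either level: the geometries are those of B3LYP-D3(BJ)/def2-SVP; the kind of energy and the medium stay the same throughout: electronic energy, in the gas phase. At B3LYP-D3(BJ)/def2-SVP one finds a barrier of 13.1 kcal/mol for the methyl member and of 11.5 kcal/mol for the trifluoromethyl member: the two lie 1.6 kcal/mol apart, and the trifluoromethyl member has the lower barrier. For the methyl member the barrier at ωB97M-V/def2-TZVP is 18.1 kcal/mol, for the trifluoromethyl member it is 16.5 kcal/mol; the gap is 1.6 kcal/mol, and the lower barrier is the trifluoromethyl member's. Going from B3LYP-D3(BJ)/def2-SVP to ωB97M-V/def2-TZVP, the barrier of the methyl member moves by +5.0 kcal/mol, that of the trifluoromethyl member by +5.0 kcal/mol: taken as the trifluoromethyl member's barrier less the methyl member's, the gap is -1.6 kcal/mol before the change and after, the same to the tenth. For the 123 pairs counted in this class, which 117 reactions make up, the sizes of the moves have these medians: 3.8 kcal/mol for a barrier, 0.5 kcal/mol for a gap; for eight of ten gaps the move is 0.9 kcal/mol or less; 50 of the pairs have a gap that is called at B3LYP-D3(BJ)/def2-SVP: at ωB97M-V/def2-TZVP the order is kept in 42 of these, turned round in none and too close to call in 8; this pair is one of those counted. If a further pair of this class is in question, the gap at ωB97M-V/def2-TZVP is estimated as the gap at B3LYP-D3(BJ)/def2-SVP, plus or minus 0.9 kcal/mol in eight cases of ten; a barrier by itself moves by 3.8 kcal/mol in the median, at least twice as far as a gap (0.5 kcal/mol); none of these numbers says how accurate either level is. The gap of this pair moves by 0.0 kcal/mol, which lies within the 0.9 kcal/mol that covers eight cases of ten; the pair's order holds: the trifluoromethyl member has the lower barrier at B3LYP-D3(BJ)/def2-SVP and at ωB97M-V/def2-TZVP.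

How often such an estimate holds was counted on some computed cases of the class; for further cases it may hold less often.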